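Notes to self, one step only: `[c:9]1([O-:5])nccnc1Nc1c(F)cccc1.c1(ccc(cc1)F)[CH2:7][Br:2]>>[c:9]1(c(nccn1)Nc1ccccc1F)[O:5][CH2:7]c1ccc(F)cc1.[Br-:2]`.

At first sight the forecaster thought of a single backside displacement at the benzylic carbon. It pictured O5 attacking C7 and pushing out bromide. The forecaster reasoned that O5 was a heavily delocalised oxygen anion, with its charge spread into the ring. It expected a nucleophile weaker than a simple alkoxide and somewhat weaker than a phenoxide. The forecaster reasoned that this would raise the barrier, because some of that stabilisation would have to be given up at the transition state. It expected C7 to be a good site and bromide a good leaving group. The forecaster assumed that the free energy would sit slightly above the electronic climb, because the tighter transition state should lose some soft motion. The forecaster concluded that a number for the barrier could be set from these points. It also expected a clearly exothermic step and a fairly early to central transition state. The forecaster inferred from this a length for each of the two bonds at the transition state, with C7-Br2 stretched and O5-C7 longer than in the product.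

As drawn, the step is a halide displacement at carbon by an aryloxide.

In the drawing, O5 is bonded to C9 of a six-membered ring with two nitrogens, and the substrate carries its formal negative charge on O5. C7 is the methylene carbon of the fluorobenzyl bromide, and it carries Br2. Two bonds change as drawn: O5-C7 forms and C7-Br2 breaks.

Next question: how high does the barrier lie?

Gas-phase free energy (low modes after Grimme, at 298 K and 1 atm) is meant, measured from the two partners' complex, except where stated. The energies and structures come from a neural network potential named OrbMol v2.

The computation gives a barrier of 14.1 kcal/mol. The blind forecast of 14.0 kcal/mol for the barrier proved 0.1 kcal/mol too low. The path was followed from one initial conformer.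

Now the bonding. GFN2-xTB supplied both the charges and the Wiberg bond orders. The saddle point has O5-C7 with a bond order of 0.29 at the transition state, C7-Br2 with a bond order of 0.48 and O5-C9 with a bond order of 1.32. The substrate has given up charge at the transition state, and the fluorobenzyl bromide has taken up charge at the saddle point.

Now the lengths of the two changing bonds. The reactants show C7-Br2 measuring 1.98 Å at the reactant end of the path, and the saddle point has C7-Br2 of length 2.47 Å in the transition state. The guess of 2.38 Å for C7-Br2 was 0.09 Å too short. On the oxygen side, the product has an O5-C7 distance of 1.43 Å at the end of the path, and the saddle point has O5-C7 at 2.05 Å at the saddle point. The guess of 2.03 Å for O5-C7 proved 0.02 Å too short. The potential imitates ωB97M-V in def2-TZVPD.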